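In the reaction as drawn, `C[C:6]1=[CH:11][CH:12]=[C:7](C(F)(F)F)[CH2:4][CH2:5]1.[CH2:8]=[CH2:9]>>C[c:6]1[cH:11][cH:12][c:7](C(F)(F)F)[cH:4][cH:5]1.[CH3:8][CH3:9]`, the reacting ring atoms C4 and C5 are neighbouring methylene carbons: C4 stands next to C7, which bears the trifluoromethyl group, and C5 stands next to C6, which bears the methyl group. As drawn, from left to right, this step is a transfer of two hydrogens from a dihydroarene to an alkene, drawn as one step. The dihydroarene `C[C:6]1=[CH:11][CH:12]=[C:7](C(F)(F)F)[CH2:4][CH2:5]1` is a six-membered carbon ring with two double bonds, C6-C11 and C12-C7, linked through C11-C12. H4 is one of the two hydrogens on C4, and H5 is one of the two hydrogens on C5. The alkene `[CH2:8]=[CH2:9]` is ethene, whose double bond C8-C9 joins two methylene ends with hydrogens alone on them. The two bonds that break are H4-C4 and C5-H5; the two that form are H4-C8 and H5-C9. C8-C9 drops to a single bond, and C8 and C9 are now the two methyl carbons of ethane. In the ring, C4-C5, C4-C7, C5-C6 and C11-C12 gain double-bond character. The new ring is a benzene ring, in which C4 and C5 each bear one hydrogen and C6-C11 and C12-C7 are ring bonds of that benzene ring. The class here is one where two molecules meet at the saddle point; the barriers stand above the separated molecules, and B3LYP-D3(BJ)/def2-SVP supplied energies, geometries and harmonic frequencies, for ideal gases at 298.15 K, 1 atm each. A Gibbs free energy of activation adds to the electronic barrier the changes in zero-point energy, thermal enthalpy and, times minus the temperature, entropy. This step's barrier goes from 22.7 kcal/mol in electronic energy to 31.0 kcal/mol in free energy: by +8.3 kcal/mol. By itself the entropy term is +11.8 kcal/mol: two molecules that moved freely are one unit at the saddle point, and that motion is now vibration. In the 50 steps counted for this class the median correction is +8.7 kcal/mol, four in five from +8.4 kcal/mol to +9.8 kcal/mol; this step's correction lies under that range. For a further step of the class: its electronic barrier plus 8.7 kcal/mol, margin 1.1 kcal/mol: enough in at least four of five counted steps. Applied here the rule yields 31.4 kcal/mol, the calculation 31.0 kcal/mol; that leaves 0.4 kcal/mol, which is inside the margin; the margin is the greater distance from the median to an end of the range, so a step past the end nearer the median may still fall inside it. This step's electronic barrier is better taken from ωB97M-V/def2-TZVP, which on the same geometries gives 33.8 kcal/mol.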